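Before any number, what do the drawn structures settle? `[CH2:9]=[CH:6][CH2:4][S:7][C:3](=[CH2:8])c1ccccc1` and `[CH2:9]=[CH:6][CH2:4][S:7][C:3](=[CH2:8])SC` share one frame: C3 is double-bonded to C8 and single-bonded to S7, and S7 carries an allyl chain that runs through C4 and C6 to C9. The one change sits on C3, which holds a phenyl group in the phenyl member and a methylthio group in the methylthio member. In the step, C8-C9 forms and S7-C4 breaks. C3-S7 and C4-C6 rise to double bonds, and C8-C3 and C6-C9 drop to single bonds. The varied group stands on an atom that keeps its neighbours while two of its bonds change order.

What could such a group do to the barrier? The forecaster reasoned that C3 would grow electron-poor as the double bond to C8 loosened and the double bond to S7 began to form. A lone pair on a group at C3 should feed that carbon, and the forecaster judged the methylthio group a good donor of this kind. The second sulfur should also conjugate with the new carbon-sulfur double bond in the product, and that would make the step more downhill. The forecaster thought the donation of the phenyl group through its ring would be weaker, and it reasoned that some conjugation with the reactant double bond would be lost as that bond weakened. The forecaster expected the methylthio member to have the lower barrier, and it guessed a size for the gap.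

The level is ωB97M-V/def2-TZVP//B3LYP-D3(BJ)/def2-SVP in the gas phase and the energies are given in electronic energy, unless something else is named; a barrier is counted from the reactant at its lowest located minimum. On the order of the two members, the blind forecast that the methylthio member would have the lower barrier holds: the barrier in electronic energy above the reactant at its lowest located minimum at ωB97M-V/def2-TZVP//B3LYP-D3(BJ)/def2-SVP in the gas phase for the phenyl member, 25.8 kcal/mol, is higher than that for the methylthio member, 22.7 kcal/mol. How far apart do the two barriers stand? The barrier in electronic energy above the reactant at its lowest located minimum at ωB97M-V/def2-TZVP//B3LYP-D3(BJ)/def2-SVP in the gas phase of the phenyl member lies 3.1 kcal/mol above that of the methylthio member. The blind forecast of 2.5 kcal/mol for the gap by which the methylthio member would lie below the other, both barriers taken in electronic energy above the reactant at its lowest located minimum at ωB97M-V/def2-TZVP//B3LYP-D3(BJ)/def2-SVP in the gas phase, came out 0.6 kcal/mol too small, which counts as a hit.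

A gap in energy says nothing yet about the atoms. What has to be known next is what each transition state looks like. The bond orders are of Wiberg's kind, in the IAO basis, at B3LYP-D3(BJ)/def2-SVP. The group stands on C3, and C8 is joined to C3. How long is C8-C9 at each transition state? In the calculation, C8-C9 at the transition state of the methylthio member, 2.19 Å, is longer than that bond at the transition state of the phenyl member, 2.10 Å. What of S7-C4, and of the progress of the two bonds on average? Here the two members are about the same in the S7-C4 distance and the mean share of their change in bond order that the two forming and breaking bonds have made, all at the transition state. Where does each transition state stand on the path? The transition state is central in both members. How evenly do the two bonds change? The synchronicity at the transition state of the methylthio member, 0.91, is smaller than that at the transition state of the phenyl member, 0.97. S7-C4 and C8-C9 are about equally far along at the transition state of the phenyl member. Where does each step end? The reaction energy in electronic energy between the separate, relaxed molecules of the two sides at ωB97M-V/def2-TZVP//B3LYP-D3(BJ)/def2-SVP in the gas phase for the methylthio member, -12.3 kcal/mol, is lower than that for the phenyl member, -2.5 kcal/mol.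

Does the C8-C9 distance at the transition state go along with the barrier here?

In this pair the lower barrier in electronic energy above the reactant at its lowest located minimum at ωB97M-V/def2-TZVP//B3LYP-D3(BJ)/def2-SVP in the gas phase goes with the longer C8-C9 distance at the transition state.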